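`FC(F)(F)c1ccc([N:7]=[N+:4]=[N-:1])cc1.C/[CH:8]=[CH:9]/[N+](=O)[O-]`

Two bonds have to be made here: N7-C9 forms and N1-C8 forms. No bond is cut outright. The partners are the aryl azide `FC(F)(F)c1ccc([N:7]=[N+:4]=[N-:1])cc1` and the nitroalkene `C/[CH:8]=[CH:9]/[N+](=O)[O-]`. In the azide, N7 is the nitrogen attached to the benzene ring, whose opposite position bears the trifluoromethyl group; N4 is the central nitrogen, drawn with a positive charge, and N1 is the terminal one, drawn with a negative charge. In the alkene, C8 bears the methyl group and C9 bears the nitro group. The aryl-bearing nitrogen thus ends up next to the nitro carbon, and the terminal nitrogen next to the methyl carbon.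

As the ends join, C9-C8 drops to a single bond, and N7-N4 drops to a single bond as well. The product `C[C@H:8]1[N:1]=[N:4][N:7](c2ccc(C(F)(F)F)cc2)[C@@H:9]1[N+](=O)[O-]` is a five-membered ring of three nitrogens and two carbons, with N1 and N4 still drawn as doubly bonded, and with methyl and nitro on neighbouring ring carbons. At the saddle point the reacting atoms N1, N4, N7, C9 and C8 form a ring of five atoms.

The saddle point and the minima on either side of it were optimised at B3LYP-D3(BJ)/def2-SVP in the gas phase. Every other level was then applied to those same structures as a single point. A chemist who reads a barrier in a paper reads it at some level. How far does the barrier of this cycloaddition differ when the level is changed? Which way does each change go, and by how much?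

A word on conventions comes before any energy: what follows is electronic energy at B3LYP-D3(BJ)/def2-SVP in the gas phase wherever nothing else is named, with each barrier counted from the separated molecules.

The shifts come before the barriers, starting with the level whose name is closest to that of the geometry's own. Set against B3LYP-D3(BJ)/def2-SVP, B3LYP/def2-SVP//B3LYP-D3(BJ)/def2-SVP raises the barrier, counted from the separated molecules, by 7.8 kcal/mol, both in electronic energy in the gas phase. Next in line is a level with the same basis set and another name in front. Set against B3LYP-D3(BJ)/def2-SVP, PBE0-D3(BJ)/def2-SVP//B3LYP-D3(BJ)/def2-SVP moves the barrier, counted from the separated molecules, by 0.5 kcal/mol, which counts as about the same, both in electronic energy in the gas phase. A third level keeps that basis set again. Set against B3LYP-D3(BJ)/def2-SVP, ωB97X-D/def2-SVP//B3LYP-D3(BJ)/def2-SVP raises the barrier, counted from the separated molecules, by 4.1 kcal/mol, both in electronic energy in the gas phase. The remaining level differs in both parts of its name. Set against B3LYP-D3(BJ)/def2-SVP, M06-2X/def2-TZVP//B3LYP-D3(BJ)/def2-SVP raises the barrier, counted from the separated molecules, by 9.1 kcal/mol, both in electronic energy in the gas phase.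

Now the barriers themselves, in that order of levels. The geometry's own level has a barrier of 12.8 kcal/mol in electronic energy above the separated molecules at B3LYP-D3(BJ)/def2-SVP in the gas phase. The single point on these structures comes to a barrier of 20.6 kcal/mol in electronic energy above the separated molecules at B3LYP/def2-SVP//B3LYP-D3(BJ)/def2-SVP in the gas phase. For the next level the calculation finds a barrier of 12.4 kcal/mol in electronic energy above the separated molecules at PBE0-D3(BJ)/def2-SVP//B3LYP-D3(BJ)/def2-SVP in the gas phase. Then comes a barrier of 16.9 kcal/mol in electronic energy above the separated molecules at ωB97X-D/def2-SVP//B3LYP-D3(BJ)/def2-SVP in the gas phase. The list of levels closes with a barrier of 21.9 kcal/mol in electronic energy above the separated molecules at M06-2X/def2-TZVP//B3LYP-D3(BJ)/def2-SVP in the gas phase.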